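Take the reaction as drawn, and start with what sits at its reacting atoms: `[N-:4]=[N+:5]=[O:1].Clc1cccc(C[C:8]#[CH:3])c1>>Clc1cccc(C[c:8]2[n:4][n:5][o:1][cH:3]2)c1`. The step drawn here, read from left to right, is a 1,3-dipolar cycloaddition of nitrous oxide to an alkyne. Which groups sit on the alkyne? You find a hydrogen on the terminal carbon, C3, and a methylene group on C8; that methylene links C8 to a benzene ring, with a chlorine meta to the link. And what about the other molecule? You have a chain of three atoms, with a formal negative charge on N4, a formal positive charge on N5, and O1 at the far end; N5-N4 and O1-N5 are both drawn double. Which new bonds do you need? Two: O1-C3 forms and N4-C8 forms. What becomes of the old ones? The triple bond C3-C8 and the double bonds O1-N5 and N5-N4 end up as bonds of a five-membered ring, drawn aromatic in the product. The product carries no formal charge. At the saddle point, the reacting atoms form a ring of five atoms. One level serves throughout, B3LYP-D3(BJ)/def2-SVP, and the energies are electronic; barriers are heights above the separated molecules; the geometries are those optimised in the gas phase, and a solvent model enters by single-point energies on them. This step's barrier stands at 25.1 kcal/mol in a conductor-like polarizable continuum model of acetonitrile and at 24.0 kcal/mol in the SMD (solvation model based on density) continuum model of acetonitrile: a change of -1.1 kcal/mol. With 99 steps of this class counted, eight of ten shifts lie from -1.2 kcal/mol to -0.7 kcal/mol, around a median of -1.1 kcal/mol; this step belongs to those counted and lies within that span. If a further step of this class is in question, take 1.1 kcal/mol off the value in the conductor-like model of acetonitrile, and the result estimates that step's barrier in the SMD model of acetonitrile; the margin on that is 0.4 kcal/mol, the farthest that the span runs from its median; the margin speaks of the shift alone and leaves open whether either model is right. For the step at hand, 25.1 kcal/mol less 1.1 kcal/mol gives 24.0 kcal/mol, the very value computed in the SMD model of acetonitrile, to the tenth; without the 1.1 kcal/mol of the rule the gap is 1.1 kcal/mol.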